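Question: given `CC[C:6](C)=[C:3]=O.COC(C)=[C:5]=[O:7]>>CC[C@:6]1(C)[C:3](=O)[O:7]/[C:5]1=C(\C)OC`, with C6-C5 and C3-O7 to be made and the double bonds C6-C3 and C5-O7 to be reduced to single bonds, how far does the barrier of the step depend on the way its energy is calculated, and what is to be allowed for on a next step of its class?

The step drawn here, read from left to right, is a [2+2] cycloaddition of two ketenes to a 4-alkylidene beta-lactone (the diketene type).

C6-C5 forms and C3-O7 forms; these are the two new bonds, and no bond breaks outright. C6-C3 drops to a single bond, and C5-O7 drops to a single bond. One ketene carries an ethyl group and a methyl group on its terminal carbon C6, and C3 is its central carbon, double-bonded to C6 on one side and to an oxygen atom on the other. The other ketene has C5 as its central carbon and O7 as its oxygen atom, and its terminal carbon, which has no label, carries a methyl group and a methoxy group. The ethyl-bearing ketene enters the step through its carbon-carbon double bond C6-C3. The methoxy-bearing ketene enters through its carbon-oxygen double bond C5-O7, and the double bond from C5 to its unlabelled carbon remains drawn double.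

The new ring has four members, C6, C3, O7 and C5, in that order around it. C6 now bears the ethyl group, the methyl group, C3 and C5, and is drawn as a stereocentre. C3 now bears O7 beside its carbonyl oxygen, and C5 bears O7 and the exocyclic double bond.

Geometries from B3LYP-D3(BJ)/def2-SVP; on them electronic energies in the gas phase, barriers from the separated molecules. The barrier of this step: 16.4 kcal/mol at B3LYP/def2-SVP; 8.4 kcal/mol at B3LYP-D3(BJ)/def2-SVP; the move, -8.0 kcal/mol. Eight of ten of the 266 steps of its class computed alike show a move between -7.6 kcal/mol and -4.8 kcal/mol, with a median of -6.1 kcal/mol: this step lies under the lower end of that span. Add the class's median to a barrier at B3LYP/def2-SVP: in eight of ten or more of these steps the sum lay within 1.5 kcal/mol of the barrier at B3LYP-D3(BJ)/def2-SVP; on a next step of the class allow for as much. Held against this step: the sum, 10.3 kcal/mol, lies 1.9 kcal/mol from the barrier at B3LYP-D3(BJ)/def2-SVP, 8.4 kcal/mol: outside the allowance.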